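`C[C:9](=O)[C:6](=[O:2])[CH:1]=[O:8]`

The ring in which the bonds change has four atoms: C9, C6, C1 and H1. In the reactant `C[C:9](=O)[C:6](=[O:2])[CH:1]=[O:8]` three sides of it are bonds already. C9 is the acetyl carbon and is joined to C6. C6 is the middle carbonyl carbon, bears O2 and is joined to C1. C1 is the aldehyde carbon and carries H1 and O8. The fourth side, from H1 to C9, is open.

The products are `C[CH:9]=O`, `[O+:2]#[C-:6]` and `[O+:8]#[C-:1]`. Reading one side against the other, C9-H1 forms, while C1-H1 breaks, C9-C6 breaks and C6-C1 breaks. The hydrogen moves from the aldehyde carbon to the acetyl carbon, and both carbonyl units between them leave as carbon monoxide. The whole reaction is `C[C:9](=O)[C:6](=[O:2])[CH:1]=[O:8]>>[O+:2]#[C-:6].[O+:8]#[C-:1].C[CH:9]=O`.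

Several things are open. Do the four bonds change together or one after the other? Where on the path does the transition state lie? How high is the barrier? And does the chain come apart in one go, or is there a pause on the way?

Two conventions are needed to follow the atoms. For the bonds, the charges are IAO charges and the bond orders are of Wiberg's kind, in the IAO basis. For the energies, the level is B3LYP-D3(BJ)/def2-SVP in the gas phase and the energies are given in electronic energy, unless something else is named; a barrier is counted from the minimum at the reactant end of the path.

What do the two carbon-carbon bonds and the hydrogen look like at a point near the start of the stretch? In the calculation, at 23% of the stretch of the path in which the bonds change the electronic energy at B3LYP-D3(BJ)/def2-SVP in the gas phase is 41.1 kcal/mol above the minimum at the reactant end of the path, with C9-H1 at 2.24 Å (bond order 0.02), C1-H1 at 1.15 Å (0.83), C9-C6 at 2.06 Å (0.51), C6-C1 at 1.50 Å (0.99).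

The next thing to look at is the position of H1 between its two carbons, and the place of the energy maximum. Where is the top? According to the computed path, the transition state lies at 43% of the stretch of the path in which the bonds change. At that place the four ring bonds can be inspected side by side: at 43% of the stretch of the path in which the bonds change the electronic energy at B3LYP-D3(BJ)/def2-SVP in the gas phase is 59.9 kcal/mol above the minimum at the reactant end of the path, with C9-H1 at 1.46 Å (bond order 0.35), C1-H1 at 1.33 Å (0.48), C9-C6 at 2.20 Å (0.28), C6-C1 at 1.61 Å (0.94).

How is this saddle point to be classed? On that question, judged by how far the bond changes have come, the transition state is early.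

How high is the climb, then? The path itself has a barrier in electronic energy above the minimum at the reactant end of the path at B3LYP-D3(BJ)/def2-SVP in the gas phase that comes to 59.9 kcal/mol. A single-point energy on the same geometries yields a barrier in electronic energy above the minimum at the reactant end of the path at ωB97M-V/def2-TZVP//B3LYP-D3(BJ)/def2-SVP in the gas phase that comes to 65.1 kcal/mol.

Now the sequence of the bond changes. Each bond has a mark where its change is midway. For the two carbon-carbon bonds, C9-C6 reaches half of its change at 30% of the stretch of the path in which the bonds change, and C6-C1 reaches half of its change at 72% of that stretch. For the two bonds to hydrogen, C1-H1 reaches half of its change at 44% of that stretch, and C9-H1 reaches half of its change at 45% of that stretch.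

Which bond stands apart from the others in this sequence? As for the two carbon-carbon bonds, along the path C6-C1 lags behind C9-C6. As for the hydrogen leaving the aldehyde carbon, along the path C6-C1 lags behind C1-H1. The same question for the new bond to hydrogen finds that along the path C6-C1 lags behind C9-H1.

Does this spread of the bond changes divide the path into parts? The energy profile settles it: the path has a single stage.

What remains is the product end, where the link between the two departing carbonyl carbons and the finished acetaldehyde are the things to look at. There, at 99% of the stretch of the path in which the bonds change the electronic energy at B3LYP-D3(BJ)/def2-SVP in the gas phase is 17.7 kcal/mol above the minimum at the reactant end of the path, with C9-H1 at 1.12 Å (bond order 0.88), C1-H1 at 2.25 Å (0.02), C9-C6 at 2.73 Å (0.02), C6-C1 at 2.42 Å (0.14).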